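`CC(C)[C:6]#[N+:2][O-:1].CO[C:9]#[CH:8]>>CO[c:9]1[c:6](C(C)C)[n:2][o:1][cH:8]1`

`CC(C)[C:6]#[N+:2][O-:1].C[C:9]#[CH:8]>>CC(C)[c:6]1[n:2][o:1][cH:8][c:9]1C`

The pair shown is made of two reactions of a single class: from left to right as drawn, a 1,3-dipolar cycloaddition of a nitrile oxide to an alkyne each time.

One group is swapped between the two drawings: the methoxy member has a methoxy group on C9, and the methyl member has a methyl group there. Each left-hand side holds two separate molecules. The nitrile oxide is the same in both members: an isopropyl group on C6, C6 triple-bonded to N2, and N2 bonded to O1, with a positive formal charge on N2 and a negative one on O1. The alkyne is C9 triple-bonded to C8, with a hydrogen on C8 and the varied group on C9. Each right-hand side holds one molecule, a five-membered ring of O1, N2, C6, C9 and C8 with no formal charges. Two bonds are new on the right in both members: C6-C9 and O1-C8. No bond is gone from the drawing. C6-N2 and C9-C8 are triple on the left and are ring bonds on the right. The varied group sits directly on C9 on both sides, and C9 is an atom whose bonds change. On the right C9 is a ring atom, joined by the new bond to C6, which carries the isopropyl group.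

Reactants and products keep the structures optimised at B3LYP-D3(BJ)/def2-SVP, where their harmonic frequencies are computed as well; right-hand side less left-hand side, taken between the separate, relaxed molecules of the two sides: that is either member's reaction energy; reaction energies are ranked with their signs, the more negative being the lower, and not ranked at 1.0 kcal/mol or less apart; the level B3LYP-D3(BJ)/def2-SVP and the gas phase are common to the four reaction energies; the conditions behind a free energy are an ideal gas at 1 atm for each molecule, and 298.15 K; two molecules end as one in both reactions: translation and rotation are given up for vibration, a loss of entropy that the free energy counts and the electronic energy does not. For the reaction energy in electronic energy the calculation returns -85.3 kcal/mol for the methoxy member and -79.0 kcal/mol for the methyl member; the two differ by 6.3 kcal/mol, with the methoxy member the lower. In free energy the methoxy member shows a reaction energy of -66.2 kcal/mol, the methyl member one of -61.4 kcal/mol: the methoxy member is lower in reaction energy by 4.8 kcal/mol. Subtracting the methoxy member's reaction energy from the methyl member's gives the energy of a formal exchange: the methyl member's reaction forwards, the methoxy member's backwards. From electronic energy to free energy, +19.1 kcal/mol is the shift of the methoxy member's reaction energy and +17.6 kcal/mol that of the methyl member's; the difference was +6.3 kcal/mol and becomes +4.8 kcal/mol: a change of 1.5 kcal/mol. From 82 reactions of this class 101 pairs were formed and counted: signs aside, the median is 17.8 kcal/mol for a reaction energy's shift and 0.8 kcal/mol for a difference's change, and 1.6 kcal/mol bounds the change in eight pairs out of ten; a lower member is named in electronic energy in 61 pairs; in free energy that member stays lower in 52, gives way in none, and the call is too close in 9; this pair was itself counted. If a further pair from the class is to be judged, estimate the difference in free energy by the one in electronic energy; eight times out of ten the two lie within 1.6 kcal/mol; in 52 of the 61 ranked pairs the lower member stays the same; single reaction energies are shifted at least twice as much, 17.8 kcal/mol against 0.8 kcal/mol in the median; the counts compare one setting with the other and give no verdict on the harmonic treatment. This pair: a change of 1.5 kcal/mol in the difference, within the 1.6 kcal/mol that covers eight pairs in ten; the ranking is the same both times: the methoxy member lies lower in electronic energy and in free energy.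

How often such an estimate holds was counted on some computed cases of the class; for further cases it may hold less often.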